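Start with what the drawing itself allows: `CCC1(CC)CC[C:4](=[O+:3][O-:7])[CH2:5]C1>>CCC1(CC)CC[C:4]([O:3][OH:7])=[CH:5]C1`. The molecule holds a six-membered ring, and one ring carbon carries two ethyl groups. Across the ring from that carbon stands C4. C4 holds O3, which bears the formal positive charge, and O3 holds O7, which bears the formal negative charge. Beside C4 sits C5, a ring methylene carrying H5.

What has to change? H5-C5 breaks and H5-O7 forms. C5-C4 rises to a double bond, and C4-O3 drops to a single bond. In the product as drawn, both formal charges are gone. The step drawn here, read from left to right, is a 1,4-shift of a hydrogen from the syn alkyl group of a carbonyl oxide to its end oxygen.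

A drawing gives no energy, so two questions stay open. How high is the saddle point? And how far does that number differ from one level to another? The saddle point and the minima on both sides were optimised at B3LYP-D3(BJ)/def2-SVP, and every other level here is a single point on those structures. For everything below, the level is B3LYP-D3(BJ)/def2-SVP in the gas phase, the energies are given in electronic energy and a barrier is counted from the reactant at its lowest located minimum, unless something else is named.

On its own optimisation level, the calculation arrives at a barrier that comes to 15.0 kcal/mol in electronic energy above the reactant at its lowest located minimum at B3LYP-D3(BJ)/def2-SVP in the gas phase. Can one number be taken on trust? The first single point to check brings a barrier that comes to 17.5 kcal/mol in electronic energy above the reactant at its lowest located minimum at B3LYP/6-31G(d)//B3LYP-D3(BJ)/def2-SVP in the gas phase. Its partner on the same basis set brings a barrier that comes to 17.6 kcal/mol in electronic energy above the reactant at its lowest located minimum at B3LYP-D3(BJ)/6-31G(d)//B3LYP-D3(BJ)/def2-SVP in the gas phase. A further functional on that basis set has a barrier that comes to 16.6 kcal/mol in electronic energy above the reactant at its lowest located minimum at M06-2X/6-31G(d)//B3LYP-D3(BJ)/def2-SVP in the gas phase. Last, a change of both functional and basis set comes to a barrier that comes to 14.9 kcal/mol in electronic energy above the reactant at its lowest located minimum at ωB97M-V/def2-TZVP//B3LYP-D3(BJ)/def2-SVP in the gas phase.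

Now the other end of the path: how does the product stand against the reactant? Beginning with the optimisation level, the step shows a reaction energy of -18.6 kcal/mol in electronic energy between the reactant and the product, each at its lowest located minimum at B3LYP-D3(BJ)/def2-SVP in the gas phase. The two single points on the shared basis set bring a reaction energy of -15.4 kcal/mol in electronic energy between the reactant and the product, each at its lowest located minimum at B3LYP/6-31G(d)//B3LYP-D3(BJ)/def2-SVP in the gas phase and a reaction energy of -15.1 kcal/mol in electronic energy between the reactant and the product, each at its lowest located minimum at B3LYP-D3(BJ)/6-31G(d)//B3LYP-D3(BJ)/def2-SVP in the gas phase. Then come a reaction energy of -20.5 kcal/mol in electronic energy between the reactant and the product, each at its lowest located minimum at M06-2X/6-31G(d)//B3LYP-D3(BJ)/def2-SVP in the gas phase and a reaction energy of -20.7 kcal/mol in electronic energy between the reactant and the product, each at its lowest located minimum at ωB97M-V/def2-TZVP//B3LYP-D3(BJ)/def2-SVP in the gas phase.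

What remains is the size of each departure for the barrier, taken one level at a time. To begin, in electronic energy in the gas phase, the change from B3LYP-D3(BJ)/def2-SVP to B3LYP/6-31G(d)//B3LYP-D3(BJ)/def2-SVP raises the barrier, counted from the reactant at its lowest located minimum, by 2.5 kcal/mol. For the partner on that basis set, in electronic energy in the gas phase, the change from B3LYP-D3(BJ)/def2-SVP to B3LYP-D3(BJ)/6-31G(d)//B3LYP-D3(BJ)/def2-SVP raises the barrier, counted from the reactant at its lowest located minimum, by 2.6 kcal/mol. With the further functional, in electronic energy in the gas phase, the change from B3LYP-D3(BJ)/def2-SVP to M06-2X/6-31G(d)//B3LYP-D3(BJ)/def2-SVP raises the barrier, counted from the reactant at its lowest located minimum, by 1.6 kcal/mol. Last of the four, in electronic energy in the gas phase, the change from B3LYP-D3(BJ)/def2-SVP to ωB97M-V/def2-TZVP//B3LYP-D3(BJ)/def2-SVP moves the barrier, counted from the reactant at its lowest located minimum, by 0.1 kcal/mol: the two values count as about the same.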